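Look at the two molecules before you think about any energy. The first is `CC(=O)[CH:9]=[N+:1]=[N-:8]`. Its reacting carbon C9 carries one hydrogen and sits next to an acetyl group; on its other side stands N1, with a formal positive charge, and then the terminal N8, with a formal negative charge. The second molecule is `C[C:6]([N+](=O)[O-])=[CH2:5]`. Here C6 bears a methyl group and a nitro group, while C5 is a plain methylene end.

What has to happen to reach `CC(=O)[C@H:9]1[N:1]=[N:8][CH2:5][C@@:6]1(C)[N+](=O)[O-]`? C9-C6 forms and N8-C5 forms. That closes a ring, and at the transition state the reacting atoms form a ring of five atoms, with the acetyl carbonyl group s-trans to the reacting C9-N1 double bond. As drawn, C6-C5 drops to a single bond and C9-N1 drops to a single bond.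

Now to the question of the hour: how high is the barrier? You will see that one saddle point gives several answers, so a convention comes first. For everything below, the level is ωB97M-V/def2-TZVP//B3LYP-D3(BJ)/def2-SVP in the gas phase and the energies are given in electronic energy, unless something else is named; a barrier is counted from the separated molecules.

Start with the bare number. For this saddle point the calculation finds a barrier in electronic energy above the separated molecules at ωB97M-V/def2-TZVP//B3LYP-D3(BJ)/def2-SVP in the gas phase that comes to 17.6 kcal/mol.

What does zero-point energy do to it? In the frequency calculation, going from electronic energy to electronic energy with zero-point energy at B3LYP-D3(BJ)/def2-SVP in the gas phase raises the barrier, counted from the separated molecules, by 1.3 kcal/mol. The next kind on the ladder gives a barrier in enthalpy above the separated molecules at ωB97M-V/def2-TZVP//B3LYP-D3(BJ)/def2-SVP in the gas phase that comes to 18.3 kcal/mol.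

And the free energy? This is the step to watch: going from electronic energy to free energy (harmonic, 1 atm) at B3LYP-D3(BJ)/def2-SVP in the gas phase raises the barrier, counted from the separated molecules, by 14.4 kcal/mol. The result is a barrier in free energy (harmonic, 1 atm) above the separated molecules at ωB97M-V/def2-TZVP//B3LYP-D3(BJ)/def2-SVP in the gas phase that comes to 32.0 kcal/mol.

How are the softest vibrations handled? With the other treatment you get a barrier in free energy (low modes after Grimme, 1 atm) above the separated molecules at ωB97M-V/def2-TZVP//B3LYP-D3(BJ)/def2-SVP in the gas phase that comes to 32.6 kcal/mol.

One choice remains, the standard state. For dissolved species the usual reference is a fixed unit concentration of each one, in place of the unit pressure used for gases. Which number do you quote when the concentration convention is asked for? With the harmonic treatment the computed value is a barrier in free energy (harmonic, 1 M) above the separated molecules at ωB97M-V/def2-TZVP//B3LYP-D3(BJ)/def2-SVP in the gas phase that comes to 30.1 kcal/mol. With both choices changed, the same saddle point shows a barrier in free energy (low modes after Grimme, 1 M) above the separated molecules at ωB97M-V/def2-TZVP//B3LYP-D3(BJ)/def2-SVP in the gas phase that comes to 30.7 kcal/mol.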